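How high is the barrier in each of these molecules? I turn to the drawings. Here is compound P: `c1cc([cH:5][c:2](-[c:1]2[cH:8]c(CC=C)cc[c:6]2[O:4]C(c2ccccc2)=O)[c:7]1[OH:9])CC=C`. And here is compound Q: `c1(C)cc(c2c(c([cH:15][c:18]([c:13]2[cH:14]1)-[c:11]1[cH:16]cc(c[c:17]1O)O)-c1cc(-c2ccc(O)cc2O)c2c(c(OC)cc(c2)C)c1O)O)OC`. I name the motion before anything else. The step, each time, is the passage of two linked aromatic rings through one plane. I also settle where my numbers come from. Both geometries and energies were produced by a neural network potential, OrbMol v2. Now I look at the moving parts. In compound P, C2-C1 links a pair of benzene rings. Each ring carries an allyl group. One sits on the carbon bonded to C5, the other on the carbon bonded to C8. In compound Q, C18-C11 links a naphthalene unit to a benzene ring. That ring has a further hydroxy group on the carbon opposite C11. Here is the likeness: each moving bond is a single bond between aromatic carbons, with ring carbons on both sides. The difference lies in what those flanking carbons carry. Of the four atoms beside the axis of compound P, C5 bears a hydrogen, C7 bears a hydroxy group, C8 bears a hydrogen and C6 bears an ester oxygen. Around C18-C11 of compound Q, C17 bears a hydroxy group, C16 bears a hydrogen, C13 belongs to a fused ring and C15 bears a hydrogen. I note that O4 carries a benzoyl group. I note too that H14 sits on the ring carbon bonded to C13, and H16 sits on C16. I walk compound P through the turn. Going through the plane brings C7 of compound P past C8 and C5 past C6. At the start the twist about C2-C1 of compound P is about 55°, at the transition state 5°, at the end about 60°. At the saddle point, where C7 of compound P meets C8, O9···H8 is down to 1.97 Å. Where C5 of compound P passes C6, the nearest approach is H5···O4 at 2.01 Å. The angle C2-C1-C6 of compound P reads 125° in the transition state, against 121° at the start and 120° at the end. Now I count energy. Numbers mean gas-phase electronic energy, measured from the starting minimum. I find a 9.9 kcal/mol barrier for compound P. Each barrier comes from one starting conformer only. I carry on over the top. Counted from the start, the final form of compound P is 1.3 kcal/mol higher. I write down a return barrier of compound P of 8.6 kcal/mol as well. Then I repeat the walk on the other drawing. At the saddle point C13 of compound Q faces C16 and C15 faces C17. At the saddle point the twist of one ring against the other of compound Q comes to 14°; it is about 60° at the start and about 65° at the end. On the edge where C13 of compound Q faces C16, the closest contact at the transition state is H14···H16 at 1.62 Å. The profile gives a climb of 18.5 kcal/mol to the saddle point for compound Q. End minus start of compound Q is 0.4 kcal/mol, too little to call one the lower. I set the pair side by side. Compound P passes over a barrier 8.6 kcal/mol lower than that of compound Q. Then I look away from the moving bonds. Compound P has its allyl groups and its benzoyl group out there. Compound Q has a further naphthalene unit with methoxy and methyl groups, and a further benzene ring with hydroxy groups. The molecules differ in more than the groups beside the axis. I add a word on paths. A single way over the top was computed per molecule, and more may exist. Last, I write down what stands behind the numbers. The potential approximates ωB97M-V/def2-TZVPD.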